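`O=C(C1CC[C:7](=[O+:9][O-:2])[CH2:3]C1)C(F)(F)F`

Question: what is the barrier of the step drawn below, and how does its value depend on the kind of energy and on the level of theory?

The molecule is built on a six-membered carbon ring. The ring carbon C7 carries O9, and O9 carries the end oxygen O2; O9 has a positive formal charge and O2 a negative one. Next to C7 stands the ring methylene C3, which bears H3. The trifluoroacetyl group sits on the ring carbon opposite C7. The reaction as drawn is `O=C(C1CC[C:7](=[O+:9][O-:2])[CH2:3]C1)C(F)(F)F>>O=C([C@@H]1CC[C:7]([O:9][OH:2])=[CH:3]C1)C(F)(F)F`.

The step drawn here, read from left to right, is a 1,4-shift of a hydrogen from the syn alkyl group of a carbonyl oxide to its end oxygen.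

Reading the two sides against each other, H3-C3 breaks and H3-O2 forms. In the drawn product, C3-C7 rises to a double bond and C7-O9 drops to a single bond, and both formal charges are gone. How high is the saddle point of this change above the reactant? Does that height depend on the kind of energy quoted? And what becomes of it when the same structures go to other levels?

A starting convention comes first: unless something else is named, an energy here is an electronic energy at ωB97M-V/def2-TZVP on geometries from B3LYP-D3(BJ)/def2-SVP in the gas phase and a barrier is counted from the reactant at its lowest located minimum. On this footing the step has a 14.5 kcal/mol barrier at ωB97M-V/def2-TZVP//B3LYP-D3(BJ)/def2-SVP in the gas phase, in electronic energy, above the reactant at its lowest located minimum.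

Now the kind of energy, starting from that bare electronic value. With zero-point energy included, the step has an 11.9 kcal/mol barrier at ωB97M-V/def2-TZVP//B3LYP-D3(BJ)/def2-SVP in the gas phase, in electronic energy with zero-point energy, above the reactant at its lowest located minimum. The barrier, counted from the reactant at its lowest located minimum, falls by 2.6 kcal/mol when electronic energy with zero-point energy takes the place of electronic energy at B3LYP-D3(BJ)/def2-SVP in the gas phase.

The enthalpy of activation is the enthalpy of the saddle point minus that of the reactant, each built from the electronic energy with its zero-point, thermal and pressure-volume terms. In enthalpy the step has an 11.6 kcal/mol barrier at ωB97M-V/def2-TZVP//B3LYP-D3(BJ)/def2-SVP in the gas phase, in enthalpy, above the reactant at its lowest located minimum. The barrier, counted from the reactant at its lowest located minimum, falls by 2.9 kcal/mol when enthalpy takes the place of electronic energy at B3LYP-D3(BJ)/def2-SVP in the gas phase.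

Free energy comes next, with a 12.6 kcal/mol barrier at ωB97M-V/def2-TZVP//B3LYP-D3(BJ)/def2-SVP in the gas phase, in free energy (harmonic, 1 atm), above the reactant at its lowest located minimum. The treatment of the low modes is the following choice, and it gives a 12.4 kcal/mol barrier at ωB97M-V/def2-TZVP//B3LYP-D3(BJ)/def2-SVP in the gas phase, in free energy (low modes after Grimme, 1 atm), above the reactant at its lowest located minimum. What does the standard state do to these two values? The harmonic treatment gives a 12.6 kcal/mol barrier at ωB97M-V/def2-TZVP//B3LYP-D3(BJ)/def2-SVP in the gas phase, in free energy (harmonic, 1 M), above the reactant at its lowest located minimum. The treatment of the low modes gives a 12.4 kcal/mol barrier at ωB97M-V/def2-TZVP//B3LYP-D3(BJ)/def2-SVP in the gas phase, in free energy (low modes after Grimme, 1 M), above the reactant at its lowest located minimum.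

The last question concerns the level of theory, with the kind of energy back at the electronic one. Level after level on the same structures (the saddle point and the minima on both sides, from B3LYP-D3(BJ)/def2-SVP), the barrier in electronic energy above the reactant at its lowest located minimum in the gas phase reads 14.8 kcal/mol at B3LYP-D3(BJ)/def2-SVP, 17.4 kcal/mol at B3LYP/6-31G(d), 17.0 kcal/mol at ωB97X-D/6-311+G(d,p), 16.4 kcal/mol at ωB97X-D/def2-TZVP and 14.5 kcal/mol at ωB97M-V/def2-TZVP. Taken singly, in electronic energy in the gas phase, the change from B3LYP-D3(BJ)/def2-SVP to B3LYP/6-31G(d)//B3LYP-D3(BJ)/def2-SVP raises the barrier, counted from the reactant at its lowest located minimum, by 2.6 kcal/mol. Likewise, in electronic energy in the gas phase, the change from B3LYP-D3(BJ)/def2-SVP to ωB97X-D/6-311+G(d,p)//B3LYP-D3(BJ)/def2-SVP raises the barrier, counted from the reactant at its lowest located minimum, by 2.2 kcal/mol. In the same way, in electronic energy in the gas phase, the change from B3LYP-D3(BJ)/def2-SVP to ωB97X-D/def2-TZVP//B3LYP-D3(BJ)/def2-SVP raises the barrier, counted from the reactant at its lowest located minimum, by 1.6 kcal/mol.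

Where does the step lead? The geometry's own level gives a reaction energy of -19.8 kcal/mol at B3LYP-D3(BJ)/def2-SVP in the gas phase, in electronic energy, between the minima at the two ends of the path. The step ends with a reaction energy of -22.4 kcal/mol at ωB97M-V/def2-TZVP//B3LYP-D3(BJ)/def2-SVP in the gas phase, in electronic energy, between the minima at the two ends of the path.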